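On seeing the structures, the forecaster pictured a methyl group handed over inside one molecule. The reactant is `C=N/C(=N/C)ON`, and with labels it is `C=N/[C:7](=[N:3]/[CH3:2])[O:4]N`. The methyl carbon C2 is bonded to the imine nitrogen N3, N3 is doubly bonded to C7, and C7 carries the oxygen O4, which in turn carries an amino group. The products are `[CH3:2][O:4]N` and `C=N[C:7]#[N:3]`. Setting the two sides next to each other, C2-O4 forms, C2-N3 breaks and O4-C7 breaks. The four reacting atoms C2, N3, C7 and O4 make up a ring of four atoms at the saddle point.

The forecaster reasoned that the methyl carbon would sit between the nitrogen and the oxygen as in a displacement at a saturated carbon. It reasoned that so small a ring would deny that carbon the open angle which a displacement wants, and that the forming and the breaking bond to C2 would both be long and weak. The forecaster thought the push toward products would be real but limited, since a triple bond would be made and a small stable molecule set loose. The forecaster judged that the neighbouring amino and imine groups would do little to steady any separation of charge. The forecaster concluded that the barrier should be high, and that the transition state should be a central one with the two bonds to C2 stretched to about the same length.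

Now the geometry of the saddle point, where the calculation gives 2.00 Å for C2-O4 and 2.35 Å for C2-N3 and 1.52 Å for O4-C7 at the transition state. A word on definitions comes next: the charges are IAO charges and the bond orders are of Wiberg's kind, in the IAO basis, at B3LYP-D3(BJ)/def2-SVP on the data set's geometries. For the methyl carbon the calculation gives a C2-O4 bond order of 0.40 at the transition state and a C2-N3 bond order of 0.40. On the two breaking bonds: the bond order of O4-C7 at the transition state, 0.71, is larger than that of C2-N3, 0.40. The bond between C7 and N3 is the one drawn double in the reactant and triple in the product, and the calculation gives a C7-N3 bond order of 2.13 at the transition state. On how far each bond to the methyl carbon has come: C2-O4 has made 41% of its change in bond order, and C2-N3 has made 61% of its change in bond order. For the bond from oxygen to C7, O4-C7 has made 31% of its change in bond order. Over the whole set, the three forming and breaking bonds have made 44% of their change in bond order on average.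

The next question is how high the saddle point stands. For what follows, the level is B3LYP-D3/TZVP in the gas phase and the energies are given in electronic energy, unless something else is named; a barrier is counted from the reactant as the data set optimised it on its own. Bond orders and charges are ours, at B3LYP-D3(BJ)/def2-SVP on the geometries of the RGD1 data set; the energies are that set's own, at B3LYP-D3/TZVP; the set assigned the saddle point to this reaction with a trained classifier, and it reports no path followed from it at a DFT level. The calculation gives an 81.2 kcal/mol barrier in electronic energy at B3LYP-D3/TZVP in the gas phase (above the reactant as the data set optimised it on its own). Between the two sides it gives an 18.1 kcal/mol reaction energy in electronic energy at B3LYP-D3/TZVP in the gas phase (between the molecules of the two sides, each as the data set optimised it on its own). That is uphill, so the forecaster's guess of a real push toward products does not hold in electronic energy at this level. For the way back the calculation gives a reverse barrier of 63.1 kcal/mol in electronic energy at B3LYP-D3/TZVP in the gas phase (above the separate products, each as the data set optimised it on its own).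

That leaves the verdicts, item by item. On the barrier: the blind forecast of 55.0 kcal/mol for the barrier in electronic energy at B3LYP-D3/TZVP in the gas phase (above the reactant as the data set optimised it on its own) was 26.2 kcal/mol too low. On the place of the transition state: the blind forecast that the transition state would be central holds: this is a central transition state. On the forming bond: the blind forecast of 2.00 Å for C2-O4 at the transition state was exactly right, which counts as a hit. On the breaking bond to the methyl carbon: the forecast of 2.05 Å for C2-N3 was 0.30 Å too short.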